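As drawn, the reactant `[H]/N=[C:6](C(=O)O)\[C:7]([C-:4]=[NH2+:8])=[N:5]\[H]` has a chain of three reacting carbons. C6 carries an imine nitrogen and the carboxylic acid group. C7, next to it, bears the imine nitrogen N5 and is also bonded to C4. C4 has a formal negative charge and is joined to N8, an amino nitrogen drawn with a formal positive charge.

What must happen to reach `[H]/N=[C:6](/C(=O)O)[C:4](=[C:7]=[NH:5])[NH2:8]`? The carbon C6, with its imine and acid groups, moves from C7 to C4. C6-C4 forms. C6-C7 breaks. In the drawn product C4-N8 drops to a single bond and C4-C7 rises to a double bond, and both formal charges are gone. C7 ends with two neighbours only, C4 and N5.

Which atoms take part at the saddle point? C6 is passed between two carbons that are themselves bonded, so the reacting atoms C4, C6 and C7 form a ring of three atoms at the transition state. That saddle point and the minima on both sides were optimised at B3LYP-D3(BJ)/def2-SVP; the other levels are single points on these structures.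

How high is the climb, and how does the value move when the level is changed? A convention comes before any answer: unless something else is named, an energy here is an electronic energy at B3LYP-D3(BJ)/def2-SVP in the gas phase, and a barrier is counted from the minimum at the reactant end of the path.

What does the dispersion term do to this barrier? In the calculation, at B3LYP-D3(BJ)/def2-SVP, in electronic energy, the D3(BJ) dispersion term moves the barrier, counted from the minimum at the reactant end of the path, by 0.1 kcal/mol, which counts as about the same.

What does the step to the other level do? Here, in electronic energy in the gas phase, the change from B3LYP-D3(BJ)/def2-SVP to ωB97M-V/def2-TZVP//B3LYP-D3(BJ)/def2-SVP raises the barrier, counted from the minimum at the reactant end of the path, by 2.2 kcal/mol.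

Now the barriers themselves: with the saddle point and the minima on both sides kept as optimised at B3LYP-D3(BJ)/def2-SVP, the barrier in electronic energy above the minimum at the reactant end of the path in the gas phase comes to 27.0 kcal/mol at B3LYP-D3(BJ)/def2-SVP, 26.9 kcal/mol at B3LYP/def2-SVP and 29.2 kcal/mol at ωB97M-V/def2-TZVP.

What of the energy between the two ends of the path? The geometry's own level yields a reaction energy in electronic energy between the minima at the two ends of the path at B3LYP-D3(BJ)/def2-SVP in the gas phase that comes to -28.3 kcal/mol. With the dispersion term left out, the result is a reaction energy in electronic energy between the minima at the two ends of the path at B3LYP/def2-SVP//B3LYP-D3(BJ)/def2-SVP in the gas phase that comes to -28.3 kcal/mol. The remaining single points give a reaction energy in electronic energy between the minima at the two ends of the path at ωB97M-V/def2-TZVP//B3LYP-D3(BJ)/def2-SVP in the gas phase that comes to -25.4 kcal/mol.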